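Question: how does the amino acid `CCC(N)C(C)(C)C(=O)O` rearrange to the imine diol `[H]/N=C/C(C)(C)C(O)(O)CC`, where on the path does the transition state lie, and how high is the barrier?

Start with the drawn structures. In the labelled reactant `CC(C)([C:1](O)=[O:4])[CH:8]([NH2:3])[CH2:5]C`, C8 carries the amino nitrogen N3, one hydrogen and the methylene carbon C5 of an ethyl group. C8 is joined to a quaternary carbon with two methyl groups, and that carbon is joined to the carboxyl carbon C1, which bears a hydroxyl group and the carbonyl oxygen O4. H3 is one of the hydrogens on N3. In the labelled product `[H]/[N:3]=[CH:8]/C(C)(C)[C:1](O)([OH:4])[CH2:5]C`, the ethyl group sits on C1, O4 carries the former H3, and N3 is doubly bonded to C8. Two bonds form, C5-C1 and O4-H3. Two bonds break, C8-C5 and N3-H3. C8-N3 rises to a double bond, and C1-O4 drops to a single bond. The reacting atoms form a ring of six atoms at the transition state.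

What would one expect from the structures alone? The forecaster reasoned that a saturated carbon should be a poor migrating group in a cyclic transfer. It reasoned that the two ends of the migration would sit awkwardly apart across the quaternary carbon. The forecaster judged that exchanging an acid carbonyl for a geminal diol should be a poor trade, and it thought that the new imine would repay this only in part. From both points the forecaster expected a late transition state and a very high barrier. On the sequence, the forecaster thought that the lone pair on nitrogen could begin to lengthen C8-C5 while C5 was still distant from C1, so that C8-C5 should change before C5-C1. The forecaster pictured a single transition state, but it expected a path in two recognizable stages, the loosening of C8-C5 with the proton shift and then the closing of C5-C1.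

Now the computed path, from the reactant end to the product end. Two conventions come in here: what follows is electronic energy at B3LYP-D3(BJ)/def2-SVP in the gas phase wherever nothing else is named, with each barrier counted from the minimum at the reactant end of the path. Also, by bond order is meant the Wiberg bond order in the IAO basis.

Look at the lengths and bond orders around the ring near the start of the stretch: at 3% of the stretch of the path in which the bonds change the electronic energy at B3LYP-D3(BJ)/def2-SVP in the gas phase is 32.2 kcal/mol above the minimum at the reactant end of the path, with C5-C1 at 2.52 Å (bond order 0.02), O4-H3 at 1.95 Å (0.04), C8-C5 at 1.93 Å (0.83), N3-H3 at 1.02 Å (0.87).

The next thing to ask is where the top of the path lies, and the calculation answers that the transition state lies at 61% of the stretch of the path in which the bonds change. On the position of that point, the blind forecast that the transition state would be late does not hold: judged by how far the bond changes have come, the transition state is central.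

The height comes next. The path's own top corresponds to a 71.4 kcal/mol barrier in electronic energy above the minimum at the reactant end of the path at B3LYP-D3(BJ)/def2-SVP in the gas phase. A single-point energy on the same geometries yields a 76.6 kcal/mol barrier in electronic energy above the minimum at the reactant end of the path at ωB97M-V/def2-TZVP//B3LYP-D3(BJ)/def2-SVP in the gas phase. The blind forecast of 60.0 kcal/mol for the barrier in electronic energy above the minimum at the reactant end of the path at B3LYP-D3(BJ)/def2-SVP in the gas phase lies 11.4 kcal/mol under the calculated value.

Do the bonds change one after the other? For the migrating carbon and the proton, along the path C8-C5 changes before O4-H3. For the two bonds to H3, along the path N3-H3 and O4-H3 change together. As for the two carbon-carbon bonds, the blind forecast that C8-C5 would change before C5-C1 along the path has the numbers leaning in its favour: they put C8-C5 ahead, though not by enough on every measure for a firm call. Concerning the shape of the path: the forecast that the path would run in two stages does not hold: the path runs in one stage.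

Finally, look at the ethyl group and the proton at the product end of the stretch: at 99% of the stretch of the path in which the bonds change the electronic energy at B3LYP-D3(BJ)/def2-SVP in the gas phase is 37.7 kcal/mol above the minimum at the reactant end of the path, with C5-C1 at 1.72 Å (bond order 0.89), O4-H3 at 1.00 Å (0.71), C8-C5 at 2.59 Å (0.02), N3-H3 at 1.66 Å (0.16).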